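Start at the reactant end, with every bond still as drawn. The molecule is `O=CC1N[CH2:1][CH2:8][NH:2]1`, a saturated ring of five atoms that holds two nitrogens. The carbon between the nitrogens carries the aldehyde group. On the other side of the ring lie two methylene carbons, C1 and C8, joined to each other. C8 is bonded to N2 and bears the hydrogen H8.

The product is `[H]/[C-:8]=[NH+:2]/C(C=O)N[CH3:1]`. The ring is open. C1 has become the carbon of a methyl group on its nitrogen, and C8 is left with a single hydrogen, a formal negative charge and a drawn double bond to N2, which carries the formal positive charge. Reading one structure against the other, three things must happen. C8-C1 breaks, which opens the ring. C8-H8 breaks. C1-H8 forms, so the hydrogen ends up on the carbon that has just been cut loose from its old neighbour. The three reacting atoms C1, C8 and H8 make up a ring of three atoms at the transition state.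

That leaves some plain questions. Where do the atoms stand at the start of the stretch in which the bonds change, and what has been paid in energy by then? Does the ring open and the hydrogen move in one go, or one after the other? Where on the path does the top lie, and how high is it?

Two conventions are needed to follow the path. For the energies, barriers are counted from the minimum at the reactant end of the path; unless something else is named they are given in electronic energy, in the gas phase, at B3LYP-D3(BJ)/def2-SVP. For the bonds, by bond order is meant the Wiberg bond order in the IAO basis, by charge the IAO charge.

The place to look is the carbon-carbon link of the ring and the distance from H8 across to C1. The calculation gives this starting position: 2% into the stretch of the path in which the bonds change, the electronic energy at B3LYP-D3(BJ)/def2-SVP in the gas phase stands at 30.4 kcal/mol above the minimum at the reactant end of the path; C1-H8 is 2.50 Å long (bond order 0.00), C8-H8 is 1.11 Å long (0.95), C8-C1 is 2.02 Å long (0.82).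

Next comes the question of sequence between the ring opening and the arrival of the hydrogen. According to the calculation, along the path C8-C1 changes before C1-H8. For the hydrogen's old bond the same question is put, and along the path C8-C1 changes before C8-H8. The path runs in one stage.

Now the top of the path. On its position, the transition state lies at 59% of the stretch of the path in which the bonds change. For its height the calculation gives a barrier of 72.1 kcal/mol in electronic energy above the minimum at the reactant end of the path at B3LYP-D3(BJ)/def2-SVP in the gas phase. Energies taken on the same geometries give a barrier of 80.9 kcal/mol in electronic energy above the minimum at the reactant end of the path at ωB97M-V/def2-TZVP//B3LYP-D3(BJ)/def2-SVP in the gas phase.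

What remains is the far side of the top. The things to watch there are how close H8 has come to C1, what is left of its tie to C8, and how much of the old ring bond survives. In the calculation, 74% into the stretch of the path in which the bonds change, the electronic energy at B3LYP-D3(BJ)/def2-SVP in the gas phase stands at 65.6 kcal/mol above the minimum at the reactant end of the path; C1-H8 is 1.14 Å long (bond order 0.75), C8-H8 is 1.61 Å long (0.19), C8-C1 is 2.48 Å long (0.14).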